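`FC(F)(F)[CH2:7]\[CH:2]=[CH:4]/[CH:1]=[CH:11]\[CH:10]=[CH:5]\F`

A: Look at the two ends of the chain. C7 is a saturated carbon that carries the trifluoromethyl group and H7. C5, at the far end, is an alkene carbon that carries a fluorine. Between them lie C2, C4, C1, C11 and C10, with double bonds at C2-C4, C1-C11 and C10-C5. The step as drawn is `FC(F)(F)[CH2:7]\[CH:2]=[CH:4]/[CH:1]=[CH:11]\[CH:10]=[CH:5]\F>>FC(F)(F)\[CH:7]=[CH:2]/[CH:4]=[CH:1]\[CH:11]=[CH:10]/[CH2:5]F`.

B: What kind of step is that?

A: The step drawn here, read from left to right, is a [1,7]-sigmatropic hydrogen shift.

B: Which bonds change?

A: H7-C7 breaks and H7-C5 forms. C7-C2, C4-C1 and C11-C10 each rise to a double bond, while C2-C4, C1-C11 and C10-C5 each drop to a single bond.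

B: What would one expect from the structures alone?

A: The forecaster reasoned that the long, flexible chain could coil into the required geometry with ease. It reasoned, mistakenly, that the trifluoromethyl group should weaken the breaking H7-C7 bond somewhat; such a group makes a neighbouring C-H more acidic but tends to strengthen the bond. It thought that the fluorine on C5 would slightly resist taking up the hydrogen and nudge the barrier upward. For the energy of the reaction, the forecaster expected fluorine to be better accommodated on a saturated carbon, favouring the product. It thought the trifluoromethyl group on the conjugated system would work mildly against that. It concluded that the fluorine effect would win out.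

B: So how high is the climb?

A: Unless something else is named, an energy here is an electronic energy at ωB97M-V/def2-TZVP on geometries from B3LYP-D3(BJ)/def2-SVP in the gas phase, and a barrier is counted from the reactant at its lowest located minimum. The calculation arrives at a barrier in electronic energy above the reactant at its lowest located minimum at ωB97M-V/def2-TZVP//B3LYP-D3(BJ)/def2-SVP in the gas phase that comes to 37.5 kcal/mol. On the barrier, the blind forecast of 25.0 kcal/mol for the barrier in electronic energy above the reactant at its lowest located minimum at ωB97M-V/def2-TZVP//B3LYP-D3(BJ)/def2-SVP in the gas phase came out 12.5 kcal/mol too low.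

B: And with zero-point energy included?

A: That kind of energy has a barrier in electronic energy with zero-point energy above the reactant at its lowest located minimum at ωB97M-V/def2-TZVP//B3LYP-D3(BJ)/def2-SVP in the gas phase that comes to 34.6 kcal/mol. Enthalpy comes next, with a barrier in enthalpy above the reactant at its lowest located minimum at ωB97M-V/def2-TZVP//B3LYP-D3(BJ)/def2-SVP in the gas phase that comes to 33.8 kcal/mol. Free energy then shows a barrier in free energy (harmonic, 1 atm) above the reactant at its lowest located minimum at ωB97M-V/def2-TZVP//B3LYP-D3(BJ)/def2-SVP in the gas phase that comes to 36.7 kcal/mol.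

B: What about the low modes?

A: Their treatment gives a barrier in free energy (low modes after Grimme, 1 atm) above the reactant at its lowest located minimum at ωB97M-V/def2-TZVP//B3LYP-D3(BJ)/def2-SVP in the gas phase that comes to 36.0 kcal/mol.

B: And what does the standard state do?

A: The standard state of a free energy names the reference concentration at which each dissolved species is counted. The harmonic treatment on that footing has a barrier in free energy (harmonic, 1 M) above the reactant at its lowest located minimum at ωB97M-V/def2-TZVP//B3LYP-D3(BJ)/def2-SVP in the gas phase that comes to 36.7 kcal/mol. The low-mode treatment on that footing has a barrier in free energy (low modes after Grimme, 1 M) above the reactant at its lowest located minimum at ωB97M-V/def2-TZVP//B3LYP-D3(BJ)/def2-SVP in the gas phase that comes to 36.0 kcal/mol.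

B: Now keep the geometries and change the level.

A: Keeping the structures of the saddle point and of the minima on both sides as B3LYP-D3(BJ)/def2-SVP gave them, the barrier in electronic energy above the reactant at its lowest located minimum in the gas phase is 29.9 kcal/mol at B3LYP-D3(BJ)/def2-SVP, 34.5 kcal/mol at B3LYP/6-31G(d), 31.1 kcal/mol at B3LYP-D3(BJ)/6-31G(d), 35.1 kcal/mol at M06-2X/6-31G(d) and 37.5 kcal/mol at ωB97M-V/def2-TZVP.

B: How does each compare with the level of the geometries?

A: In electronic energy in the gas phase, the change from B3LYP-D3(BJ)/def2-SVP to B3LYP/6-31G(d)//B3LYP-D3(BJ)/def2-SVP raises the barrier, counted from the reactant at its lowest located minimum, by 4.6 kcal/mol. Next, in electronic energy in the gas phase, the change from B3LYP-D3(BJ)/def2-SVP to B3LYP-D3(BJ)/6-31G(d)//B3LYP-D3(BJ)/def2-SVP raises the barrier, counted from the reactant at its lowest located minimum, by 1.2 kcal/mol. Finally, in electronic energy in the gas phase, the change from B3LYP-D3(BJ)/def2-SVP to M06-2X/6-31G(d)//B3LYP-D3(BJ)/def2-SVP raises the barrier, counted from the reactant at its lowest located minimum, by 5.2 kcal/mol.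

B: Where does the step lead?

A: The path ends with a reaction energy in electronic energy between the minima at the two ends of the path at ωB97M-V/def2-TZVP//B3LYP-D3(BJ)/def2-SVP in the gas phase that comes to 6.5 kcal/mol. The separate molecules show a reaction energy in electronic energy between the separate, relaxed molecules of the two sides at ωB97M-V/def2-TZVP//B3LYP-D3(BJ)/def2-SVP in the gas phase that comes to 6.5 kcal/mol. The same path also carries a reaction energy in electronic energy between the minima at the two ends of the path at B3LYP-D3(BJ)/def2-SVP in the gas phase that comes to 6.8 kcal/mol. The blind forecast of -4.0 kcal/mol for the reaction energy in electronic energy between the separate, relaxed molecules of the two sides at ωB97M-V/def2-TZVP//B3LYP-D3(BJ)/def2-SVP in the gas phase came out 10.5 kcal/mol too low.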